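How do I read the step `CC(C)(OC(F)(F)F)[C:6]#[CH:8].C[S:9][OH:3]>>CC(C)(OC(F)(F)F)[C:6](=[CH2:8])[S@@:9](C)=[O:3]`, from its bonds through to its reaction energies?

Two bonds have to be made, C8-H3 and C6-S9, and one has to be broken, O3-H3. The step drawn here, read from left to right, is a syn addition of a sulfenic acid to an alkyne over five centres, giving the vinyl sulfoxide. Take the left side one molecule at a time. One molecule is a terminal alkyne: C8 is the end carbon and carries one hydrogen, and C6 is the inner carbon of the triple bond. C6 carries a quaternary carbon, and that carbon bears two methyl groups and a trifluoromethoxy group. The other molecule is the sulfenic acid, with a methyl group on the sulfur S9 and a hydroxyl group on S9, made up of the oxygen O3 and the hydrogen H3. The right side holds one molecule, the vinyl sulfoxide. In it the sulfur is attached to the inner carbon, the one with the quaternary substituent, and the hydrogen from the acid is attached to the end carbon, which is now a methylene end with two hydrogens. C8-C6 is drawn triple on the left and double on the right. The sulfur-oxygen bond is drawn single in the acid and double in the sulfoxide, where O3 carries no hydrogen. S9 is drawn as a stereocentre with one defined configuration.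

Both reaction energies are differences between the separate, relaxed molecules of the two sides, product side less reactant side; in this class two molecules become one; everything here is at B3LYP-D3(BJ)/def2-SVP in the gas phase, the geometries and harmonic frequencies too; each species counts as an ideal gas at 1 atm, 298.15 K. For this step the calculation gives a reaction energy of -29.4 kcal/mol in electronic energy and of -13.0 kcal/mol in free energy: its correction is +16.4 kcal/mol. Two molecules end as one, so free motion has turned into vibration: the entropy term alone comes to +14.2 kcal/mol; beside the entropy term stands +2.2 kcal/mol of zero-point energy and thermal enthalpy. Over 22,021 computed steps of every class in which two molecules become one (up to 28 non-hydrogen atoms), +18.1 kcal/mol is the median correction, and from +16.1 kcal/mol to +19.7 kcal/mol lie four in five; where no class is known, add 18.1 kcal/mol to the electronic reaction energy and keep a margin of 2.0 kcal/mol. That count is mostly of cycloadditions, though, and a whole class of any kind can lie outside its margin, often at about 15 kcal/mol. In this one class 289 steps are counted: median correction +15.2 kcal/mol, four fifths of them between +14.0 kcal/mol and +16.5 kcal/mol; this step lies inside that range. For a further step of the class: add 15.2 kcal/mol to its electronic reaction energy to obtain the one in free energy; margin 1.3 kcal/mol, that range's farthest reach from its median; what the margin covers is the correction's spread, not the error of a reaction energy. The coarser rule, worked on this step, gives -11.3 kcal/mol where the calculation has -13.0 kcal/mol: 1.7 kcal/mol apart, inside the coarser rule's margin of 2.0 kcal/mol. The class's rule on this step: -29.4 kcal/mol plus 15.2 kcal/mol gives -14.2 kcal/mol, 1.2 kcal/mol from the computed -13.0 kcal/mol, inside the class's margin of 1.3 kcal/mol; here the class's rule comes nearer.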